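The forecaster's first thought on seeing `c1(C)cc(S(=O)(/N=C(\NN)NC[C:4]#[CH:7])=O)c(SCC(c2ccccc2)=O)cc1Cl.c1c(F)ccc(c1)C[N:3]=[N+:5]=[N-:9]>>c1(cc(c(SCC(c2ccccc2)=O)cc1Cl)S(=O)(=O)/N=C(\NN)NC[c:4]1[cH:7][n:3](Cc2ccc(cc2)F)[n:5][n:9]1)C` concerned the activation of the two partners. In kind, the step is a cycloaddition of an azide to a terminal alkyne that gives the 1,4-triazole. The forecaster had the drawings, the bonds that change, the method and what was asked, but no number. The forecaster reasoned that neither partner would be strongly activated. The forecaster judged that the alkyne would behave much like a simple alkyl acetylene, with only a methylene group linking it to the guanidine-like nitrogen. The forecaster assumed that a second methylene group would insulate the fluorobenzyl group from the azide, leaving it to act as a plain alkyl substituent. The large sulfonyl and aryl framework was expected to lie remote from the reacting atoms, and the forecaster thought that its contact with the approaching azide would lower the electronic energy slightly. The forecaster argued that bending the azide and the alkyne away from linearity would be the main cost and that early bond formation would repay it only in part. The forecaster concluded that contact with the large substrate would remove a little from the barrier.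

For the geometry, the forecaster reasoned that a strongly exothermic ring formation would give an early transition state with both forming bonds long. The forecaster expected the terminal carbon C7 to approach N3 more closely. The forecaster thought that the substituent on C4 would make that carbon meet N9 with more reluctance. The forecaster concluded that C7-N3 would be the shorter of the two forming bonds.

A neural network potential named OrbMol v2 supplied geometries and energies. The potential approximates ωB97M-V with def2-TZVPD. A small network trained on related steps at the potential's target DFT level corrected geometries and energies alike. Gas-phase electronic energy is meant, measured from the separated molecules. The climb comes out in the calculation as a barrier of 15.1 kcal/mol. The blind guess of 20.0 kcal/mol for the barrier ended up 4.9 kcal/mol too high. The overall balance of the step is a -83.3 kcal/mol reaction energy between the separate, relaxed molecules of both sides. The barrier rests on one initial conformer.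

The product holds a five-membered triazole ring. C7-N3 and C4-N9 are the two new bonds in that ring. The new ring shows C7-N3 at 1.35 Å in the path's last minimum and C4-N9 measuring 1.36 Å in the path's last minimum. GFN2-xTB provided charges and Wiberg bond orders. The two new bonds carry a C7-N3 bond order of 0.25 at the saddle point and a C4-N9 bond order of 0.25. On the alkyne side the calculation returns a C7-C4 bond order of 2.59. Within the azide chain stand an N3-N5 bond order of 1.48 and an N5-N9 bond order of 2.09. One new bond appears with C7-N3 measuring 2.14 Å at the transition state. The guess of 2.10 Å for C7-N3 was 0.04 Å too short. The other new bond appears with a C4-N9 separation of 2.19 Å in the transition structure. The forecast of 2.20 Å for C4-N9 lay 0.01 Å too long.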